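The structure is `Clc1ccc(-c2n[nH][c:1]([NH:4][C:5](=[O:3])[CH2:8][CH2:2]c3ccccc3)[cH:7]2)cc1`. At one end stands a benzene ring with a chlorine atom opposite its link to a pyrazole ring. From that link the pyrazole runs through C7 to C1, and C1 is bonded both to the ring nitrogen that bears a hydrogen atom and to the amide nitrogen N4. N4 holds H4 and the carbonyl carbon C5, and C5 bears O3 and the chain C8-C2, which ends in a second benzene ring. The moving part is the bond C5-N4. What happens here is a turn about the carbon-nitrogen bond in an N-aryl amide. At the start C1 stands on the side of O3, and at the end H4 does. OrbMol v2 (a neural network potential) gave structures and energies.

A forecaster, given the kind of step, the drawing and a short note on the start, and no number, took C5-N4 for the partial double bond of a secondary amide whose nitrogen carried an aromatic carbon. It judged the starting arrangement the normal one and the end, with H4 beside O3 and the ring pushed towards C8, the less favourable, which made the step uphill. It also credited the start with a contact from the hydrogen on the neighbouring ring nitrogen to O3, one that held the ring in the amide plane, and it saw that contact lost at the end, where the ring met C8 and had to twist, which widened the usual gap. For the barrier it reasoned that the cost lay in breaking the overlap between the nitrogen lone pair and the carbonyl, and that an aromatic group already drawing on that lone pair brought the cost below that of a simple alkyl amide. Losing the hydrogen-bond contact at the saddle point then added a little back. At that saddle point it pictured N4 going pyramidal and the overlap vanishing, with the axis stretching to near a single bond.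

The calculation answers each of these reasons in turn. Values are gas-phase electronic energy, counted from the starting form. This step has a 16.8 kcal/mol barrier. The barrier is that of a single starting conformer. On the barrier the forecaster offered 17.0 kcal/mol, which is 0.2 kcal/mol too high. Counted from the start, the final form is 2.4 kcal/mol lower, leaving 19.2 kcal/mol for the reverse step. On end minus start the forecaster named 4.5 kcal/mol, which is 6.9 kcal/mol too high.

The geometry begins with the axis itself. C5-N4 goes from 1.38 Å at the start to 1.46 Å at the saddle point and to 1.38 Å at the end. The forecast of 1.44 Å for the axis at the saddle point turned out 0.02 Å too short. Torsion angles about the axis follow H4 and C1 through the turn. At the start the torsion angle O3-C5-N4-H4 is about 170°, at the transition state 64°, at the end about 0°. At the start the torsion angle O3-C5-N4-C1 is about 15°, at the saddle point -59°, at the end about 175°. At the transition state both groups on N4 lean toward O3, one on each face of the carbonyl plane. Just one of the two paths over the top was calculated. The total of the bond angles around N4 moves from 356° through about 330° in the transition structure to 360°. The chain and the pyrazole ring take part too. C5-C8 turns as well on the way: the torsion angle O3-C5-C8-C2 goes from about -90° at the start to -11° at the transition state and to about -65° at the end. A turn about N4-C1 comes with the motion: at the start the tilt about N4-C1, counted from flat, is about 30°, at the saddle point about 35°, at the end about 85°. OrbMol v2 approximates ωB97M-V with def2-TZVPD.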